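My first thought is the forecaster's first thought, and it concerns this drawing alone: `CC(C)(C)[N+:8](=[CH2:7])[O-:4].FC(F)(F)[CH:1]=[CH2:2]>>CC(C)(C)[N:8]1[CH2:7][CH2:2][C@H:1](C(F)(F)F)[O:4]1`. As drawn, from left to right, this step is a 1,3-dipolar cycloaddition of a nitrone to an alkene. Partner A is `[CH2:7]=[N+:8]([O-:4])C(C)(C)C`, which bears O4, C7 and N8, and partner B is `[CH2:2]=[CH:1]C(F)(F)F`, which bears C1 and C2. I read the atoms before anything else. N8 carries the tert-butyl group and a positive formal charge. O4 carries a negative formal charge. C7 is a methylene end, double-bonded to N8. C1 bears the trifluoromethyl group and is double-bonded to C2, a methylene end as well. In the product C7 is joined to C2 and O4 is joined to C1. So two bonds form, C7-C2 and O4-C1, and a ring of five atoms closes. C7-N8 drops to a single bond, and C2-C1 drops to a single bond.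

Now I follow the forecaster's line, one step at a time. The forecaster reasoned that both new bonds would form in a single step, though to unequal degrees. It thought the trifluoromethyl group would make C2 the more electrophilic site. It mistook C7 for the nucleophilic end of partner A, but in a nitrone that end is the oxygen. The forecaster expected the C7-C2 distance to be the shorter of the two at the transition state, and it expected the O4-C1 distance to be the longer. The barrier came next. The forecaster reasoned that an electron-poor alkene would narrow the gap between the highest occupied orbital of partner A and the lowest empty orbital of partner B. It concluded that the barrier should sit a bit below the middle for additions of this kind. The forecaster judged that the addition should release energy and that the partners should still be well apart at the transition state. It concluded that the transition state should be early.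

That settles the forecast, so I turn to the calculation. Is there a true saddle point between the two ends? The optimised structure has a single imaginary frequency of 381i cm-1. What moves in that mode? C7-C2 makes up 73% of the stretching of the two forming bonds in the imaginary mode, and O4-C1 makes up 27% of the stretching of the two forming bonds in the imaginary mode. Along the path the bonds change in one stage.

Distances come now, one bond at a time. I take the new carbon-carbon bond and find a C7-C2 distance of 2.09 Å at the transition state. The forecast of 2.20 Å for C7-C2 is 0.11 Å longer than the calculated value and counts as a hit. I move to the new carbon-oxygen bond, which shows an O4-C1 distance of 2.13 Å. For this one, the forecast of 2.40 Å for O4-C1 is 0.27 Å longer than the calculated value. I also want the finished ring as a yardstick. It has a C7-C2 distance of 1.54 Å at the product end of the path and an O4-C1 distance of 1.42 Å.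

How far have the bonds come? I need a definition here. By bond order is meant the Wiberg bond order in the IAO basis, by charge the IAO charge, at B3LYP-D3(BJ)/def2-SVP. The two forming bonds stand at C7-C2 with a bond order of 0.45 at the transition state and O4-C1 with a bond order of 0.34. Inside the partners I note C7-N8 with a bond order of 1.35, C2-C1 with a bond order of 1.49 and N8-O4 with a bond order of 1.24. Now the progress of the new bonds. C7-C2 has made 44% of its change in bond order, and O4-C1 has made 34% of its change in bond order. On average the two forming bonds stand at 39% of their change in bond order. The blind forecast that the transition state would be early holds: the transition state is early.

What about charge between the two partners? Partner A has given up 0.06 e of charge at the transition state, and partner B has taken up 0.06 e of charge at the transition state.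

Energy is the last question, and I fix the convention before I touch it. The setting, unless another is named: electronic energy, ωB97M-V/def2-TZVP//B3LYP-D3(BJ)/def2-SVP, the gas phase, with a barrier measured from the complex of the two partners. I begin with the two ends of the path. The step comes with a -30.9 kcal/mol reaction energy between the minima at the two ends of the path, in electronic energy at ωB97M-V/def2-TZVP//B3LYP-D3(BJ)/def2-SVP in the gas phase. Next I ask what each partner pays to reach the saddle point. The electronic distortion energy of partner A at B3LYP-D3(BJ)/def2-SVP in the gas phase, 12.9 kcal/mol, is larger than that of partner B, 9.9 kcal/mol. Against that payment stands an electronic interaction energy of -18.8 kcal/mol between the two distorted partners at the transition state at B3LYP-D3(BJ)/def2-SVP in the gas phase. The 12.9 kcal/mol of electronic energy to distort partner A, the 9.9 kcal/mol of electronic energy to distort partner B and the electronic interaction energy of -18.8 kcal/mol between them add up to the barrier of 4.0 kcal/mol in electronic energy above the separated molecules at B3LYP-D3(BJ)/def2-SVP in the gas phase. One number remains, the climb from the complex itself. The calculation arrives at a barrier that comes to 13.2 kcal/mol above the complex of the two partners, in electronic energy at ωB97M-V/def2-TZVP//B3LYP-D3(BJ)/def2-SVP in the gas phase. The blind forecast of 16.5 kcal/mol for the barrier in electronic energy above the complex of the two partners at ωB97M-V/def2-TZVP//B3LYP-D3(BJ)/def2-SVP in the gas phase lies 3.3 kcal/mol over the calculated value.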